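Student: My notes quote several different barriers for this one cycloaddition. What does each of them mean?

Tutor: Begin with the drawing, `COC(=O)[N-:7][N+:4](C)=[CH2:1].NC(=O)[CH:3]=[CH2:9]>>COC(=O)[N:7]1[N:4](C)[CH2:1][C@@H:3](C(N)=O)[CH2:9]1`. In `[CH2:1]=[N+:4](C)[N-:7]C(=O)OC` the methylene carbon C1 is doubly bonded to the cationic nitrogen N4, which carries a methyl group. Next to N4 stands the anionic nitrogen N7, which bears a methyl carbamate group. In `[CH2:9]=[CH:3]C(N)=O` the carbon C3 carries the amide group and C9 is the unsubstituted methylene end. C1-C3 forms and N7-C9 forms, and the product `COC(=O)N1C[C@H](C(N)=O)CN1C` contains a five-membered ring. The transition state studied is the exo one, with the amide carbonyl group s-trans to the C3-C9 double bond.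

Someone who sees only these structures has to reason toward the energies. The forecaster reasoned that the open methylene end would make the dipole very reactive. It thought that the carbamate would damp the nucleophilicity of N7 somewhat, and that the amide would make the alkene a readier acceptor. The forecaster concluded that the two effects would roughly balance. For the reaction energy, the forecaster argued that two new sigma bonds paid for by one pi bond of each partner should release much energy, and that the cancelling of the dipole's charge separation should add to it.

Now we need a convention: barriers are counted from the separated molecules; unless something else is named they are given in electronic energy, in the gas phase, at ωB97M-V/def2-TZVP//B3LYP-D3(BJ)/def2-SVP. For the climb to the saddle point the calculation gives a 1.6 kcal/mol barrier in electronic energy above the separated molecules at ωB97M-V/def2-TZVP//B3LYP-D3(BJ)/def2-SVP in the gas phase. The blind forecast of 13.0 kcal/mol for the barrier in electronic energy above the separated molecules at ωB97M-V/def2-TZVP//B3LYP-D3(BJ)/def2-SVP in the gas phase was 11.4 kcal/mol too high. The ring closure comes out with a -53.1 kcal/mol reaction energy in electronic energy between the separate, relaxed molecules of the two sides at ωB97M-V/def2-TZVP//B3LYP-D3(BJ)/def2-SVP in the gas phase. On that energy, the blind forecast of -38.0 kcal/mol for the reaction energy in electronic energy between the separate, relaxed molecules of the two sides at ωB97M-V/def2-TZVP//B3LYP-D3(BJ)/def2-SVP in the gas phase was 15.1 kcal/mol too high.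

Next, change the kind of energy and keep everything else. Including vibrational zero points leaves a 3.6 kcal/mol barrier in electronic energy with zero-point energy above the separated molecules at ωB97M-V/def2-TZVP//B3LYP-D3(BJ)/def2-SVP in the gas phase. The thermal step beyond that yields a 2.7 kcal/mol barrier in enthalpy above the separated molecules at ωB97M-V/def2-TZVP//B3LYP-D3(BJ)/def2-SVP in the gas phase. The free energy of activation is the difference in free energy between the saddle point and the starting molecules, the quantity that enters a rate expression. Here it amounts to a 17.5 kcal/mol barrier in free energy (harmonic, 1 atm) above the separated molecules at ωB97M-V/def2-TZVP//B3LYP-D3(BJ)/def2-SVP in the gas phase. Treating the low modes differently produces a 17.6 kcal/mol barrier in free energy (low modes after Grimme, 1 atm) above the separated molecules at ωB97M-V/def2-TZVP//B3LYP-D3(BJ)/def2-SVP in the gas phase. With the other standard state one has a 15.6 kcal/mol barrier in free energy (harmonic, 1 M) above the separated molecules at ωB97M-V/def2-TZVP//B3LYP-D3(BJ)/def2-SVP in the gas phase.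

Then vary the level of theory: keeping the structures of the saddle point and of the minima on both sides as B3LYP-D3(BJ)/def2-SVP gave them, the barrier in electronic energy above the separated molecules in the gas phase is -3.5 kcal/mol at B3LYP-D3(BJ)/def2-SVP, 1.5 kcal/mol at B3LYP-D3(BJ)/def2-TZVP, -1.7 kcal/mol at M06-2X/6-31G(d), -4.5 kcal/mol at PBE0-D3(BJ)/def2-SVP and 1.6 kcal/mol at ωB97M-V/def2-TZVP. As one such step, set against B3LYP-D3(BJ)/def2-SVP, B3LYP-D3(BJ)/def2-TZVP//B3LYP-D3(BJ)/def2-SVP raises the barrier, counted from the separated molecules, by 5.0 kcal/mol, both in electronic energy in the gas phase.

The medium comes at the end. For toluene, going from the gas phase to the SMD (solvation model based on density) continuum model of toluene at B3LYP-D3(BJ)/def2-SVP, in electronic energy, raises the barrier, counted from the separated molecules, by 1.2 kcal/mol. For acetonitrile, going from the gas phase to the SMD (solvation model based on density) continuum model of acetonitrile at B3LYP-D3(BJ)/def2-SVP, in electronic energy, raises the barrier, counted from the separated molecules, by 3.4 kcal/mol.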